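`C[C:1](=O)[O:7]/[C:2](C)=[CH:5]\[C:3](c1ccccc1F)=[O:8]`

O8-C1 has to form and O7-C1 has to break in `C[C:1](=O)[O:7]/[C:2](C)=[CH:5]\[C:3](c1ccccc1F)=[O:8]>>C[C:1](=O)[O:8]/[C:3](c1ccccc1F)=[CH:5]\[C:2](C)=[O:7]`. As drawn, from left to right, this step is a 1,5-shift of an acyl group between the two oxygens of an enol ester of a 1,3-dicarbonyl compound. C1, the carbonyl carbon of the acetyl group, is bound to O7 on the left of the arrow and to O8 on the right. C2 carries a methyl group, C3 carries the fluorinated phenyl ring, and C5 links those two carbons. In the drawing, C2-O7 rises to a double bond and C3-C5 rises to a double bond, while O8-C3 drops to a single bond and C5-C2 drops to a single bond.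

A sceptic asks what "the barrier" of this one saddle point means. Which kind of energy is being quoted? From which zero is it counted? Does the answer change when the treatment of the vibrations changes? And where does the step end up?

One convention has to be settled at the outset: what follows is electronic energy at ωB97M-V/def2-TZVP on geometries from B3LYP-D3(BJ)/def2-SVP in the gas phase wherever nothing else is named, with each barrier counted from the reactant at its lowest located minimum. On that footing the calculation finds a barrier in electronic energy above the reactant at its lowest located minimum at ωB97M-V/def2-TZVP//B3LYP-D3(BJ)/def2-SVP in the gas phase that comes to 14.0 kcal/mol.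

That number treats the nuclei as standing still, and real nuclei vibrate. Once vibration at its lowest level is counted, the saddle point stands at a barrier in electronic energy with zero-point energy above the reactant at its lowest located minimum at ωB97M-V/def2-TZVP//B3LYP-D3(BJ)/def2-SVP in the gas phase that comes to 13.4 kcal/mol. Is this a real change? Going from electronic energy to electronic energy with zero-point energy at B3LYP-D3(BJ)/def2-SVP in the gas phase moves the barrier, counted from the reactant at its lowest located minimum, by 0.6 kcal/mol, which counts as about the same.

Next comes heat. The enthalpy of activation is the heat taken up at constant pressure in passing from the reactant to the saddle point, with vibrational and thermal energy counted in. For this step the computed value is a barrier in enthalpy above the reactant at its lowest located minimum at ωB97M-V/def2-TZVP//B3LYP-D3(BJ)/def2-SVP in the gas phase that comes to 12.9 kcal/mol. Seen as a correction, going from electronic energy to enthalpy at B3LYP-D3(BJ)/def2-SVP in the gas phase lowers the barrier, counted from the reactant at its lowest located minimum, by 1.1 kcal/mol.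

What about free energy, the quantity that enters a rate? The harmonic treatment arrives at a barrier in free energy (harmonic, 1 atm) above the reactant at its lowest located minimum at ωB97M-V/def2-TZVP//B3LYP-D3(BJ)/def2-SVP in the gas phase that comes to 14.6 kcal/mol. Measured against the bare electronic value, going from electronic energy to free energy (harmonic, 1 atm) at B3LYP-D3(BJ)/def2-SVP in the gas phase moves the barrier, counted from the reactant at its lowest located minimum, by 0.6 kcal/mol, which counts as about the same.

Low modes are the next thing to check, since the harmonic treatment is open to question there. With the modified treatment the calculation places the saddle point at a barrier in free energy (low modes after Grimme, 1 atm) above the reactant at its lowest located minimum at ωB97M-V/def2-TZVP//B3LYP-D3(BJ)/def2-SVP in the gas phase that comes to 14.1 kcal/mol.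

Does the standard state matter? Under the other standard state the harmonic route arrives at a barrier in free energy (harmonic, 1 M) above the reactant at its lowest located minimum at ωB97M-V/def2-TZVP//B3LYP-D3(BJ)/def2-SVP in the gas phase that comes to 14.6 kcal/mol, and the route with modified low modes arrives at a barrier in free energy (low modes after Grimme, 1 M) above the reactant at its lowest located minimum at ωB97M-V/def2-TZVP//B3LYP-D3(BJ)/def2-SVP in the gas phase that comes to 14.1 kcal/mol.

That leaves the zero of the count. One molecule stands on the left of the arrow, so no pair of partners and no complex of two enter here. The path does begin at a minimum of its own, and from there the calculation arrives at a barrier in electronic energy above the minimum at the reactant end of the path at ωB97M-V/def2-TZVP//B3LYP-D3(BJ)/def2-SVP in the gas phase that comes to 14.0 kcal/mol.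

Where does the step lead?

The smaller basis gives a reaction energy in electronic energy between the minima at the two ends of the path at B3LYP-D3(BJ)/def2-SVP in the gas phase that comes to 0.1 kcal/mol.

The step has a reaction energy in electronic energy between the minima at the two ends of the path at ωB97M-V/def2-TZVP//B3LYP-D3(BJ)/def2-SVP in the gas phase that comes to 0.4 kcal/mol.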